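Which groups sit on the reacting atoms of `CC(C)O[C:9](/[CH:7]=[CH:2]\[CH:4]=[CH:5]\C)=[C:8]=O>>CC(C)O[C:9]1=[CH:7][CH:2]=[CH:4][C@H:5](C)[C:8]1=O`? C8 is the central carbon of the ketene, double-bonded to its oxygen and to C9, and it carries no hydrogen. Next to it, C9 bears an isopropoxy group and the chain that starts at C7. C5, at the far end of that chain, bears a methyl group and one hydrogen, while C7, C2 and C4 bear one hydrogen each.

The step drawn here, read from left to right, is a six-electron ring closure of a dienylketene to a cyclohexa-2,4-dienone.

Which bonds change? C8-C5 forms and closes a six-membered ring of C8, C9, C7, C2, C4 and C5. C9-C7 rises to a double bond, and C2-C4 rises to a double bond. C8-C9 drops to a single bond, C7-C2 drops to a single bond, and C4-C5 drops to a single bond.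

What do the two ring-closing atoms bear in `CC(C)O[C:9]1=[CH:7][CH:2]=[CH:4][C@H:5](C)[C:8]1=O`? C8 is now a ring ketone carbon, and C5 is now a saturated stereocentre with its methyl group, its hydrogen and the new bond to C8.

Gas phase, electronic energies, barriers from the reactant at its lowest located minimum; the geometries come from B3LYP-D3(BJ)/def2-SVP.

5.7 kcal/mol at B3LYP-D3(BJ)/def2-SVP, 6.3 kcal/mol at B3LYP-D3(BJ)/def2-TZVP: this step's barrier moves by +0.6 kcal/mol between the two.

In its class, 115 steps computed alike, the same change comes to +1.3 kcal/mol in the median and to between +0.9 kcal/mol and +1.8 kcal/mol in eight of ten: this step lies under the lower end of that span.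

The barrier at B3LYP-D3(BJ)/def2-TZVP of a next step computed alike is estimated by its barrier at B3LYP-D3(BJ)/def2-SVP with the class's median added, give or take 0.5 kcal/mol: of the steps counted, eight of ten or more bear that out.

Left as it stands, this step's 5.7 kcal/mol at B3LYP-D3(BJ)/def2-SVP lies 0.6 kcal/mol from its barrier at B3LYP-D3(BJ)/def2-TZVP; the class's median added gives a sum of 7.0 kcal/mol, 0.7 kcal/mol away: outside the allowance; here the barrier at B3LYP-D3(BJ)/def2-SVP taken as it is lies nearer than the sum.

This step is one of the 115 steps counted.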